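I begin with the drawings. Both reactions use the same nitrile oxide, `[O-:2][N+:6]#[C:8]Br`, with bromine on C8. Only the alkene changes. In `[CH2:1]=[CH:7]COC`, C7 carries the methoxymethyl group, with a saturated carbon attached to the double bond. In `[CH2:1]=[CH:7]SC`, C7 carries the methylthio group, with sulfur attached directly. C1 is a bare methylene end in both. C8-C7 forms, O2-C1 forms, N6-C8 drops to a double bond, and C7-C1 drops to a single bond. The varied group therefore sits on an atom that gains a bond. The reacting atoms make a ring of five atoms at the transition state.

What should the group do? The forecaster reasoned that the saturated carbon would insulate the double bond from the methoxymethyl group. It reasoned that the methylthio group would conjugate with the double bond and raise the occupied frontier orbital of the alkene. It expected that orbital to make C1 the nucleophilic end, and it expected electrophilic C8 to seek C1. It reasoned that C8 bonding to C7 would largely waste the electronic benefit of sulfur. It also expected sulfur and its methyl to press on the bromine next door. It expected the methoxymethyl member to have the lower barrier, and it guessed a figure for the gap.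

What follows is electronic energy at ωB97M-V/def2-TZVP on geometries from B3LYP-D3(BJ)/def2-SVP in the gas phase wherever nothing else is named, with each barrier counted from the separated molecules. The blind forecast that the methoxymethyl member would have the lower barrier holds: the barrier in electronic energy above the separated molecules at ωB97M-V/def2-TZVP//B3LYP-D3(BJ)/def2-SVP in the gas phase for the methylthio member, 13.2 kcal/mol, is higher than that for the methoxymethyl member, 10.7 kcal/mol. On the size of the gap, the blind forecast of 1.5 kcal/mol for the gap by which the methoxymethyl member would lie below the other, both barriers taken in electronic energy above the separated molecules at ωB97M-V/def2-TZVP//B3LYP-D3(BJ)/def2-SVP in the gas phase, came out 1.0 kcal/mol too small, which counts as a hit. Going from one member to the other, the barrier in electronic energy above the separated molecules at ωB97M-V/def2-TZVP//B3LYP-D3(BJ)/def2-SVP in the gas phase of the methoxymethyl member lies 2.5 kcal/mol below that of the methylthio member.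

Now I look at each transition state. Bond orders are Wiberg bond orders in the IAO basis and charges are IAO charges, at B3LYP-D3(BJ)/def2-SVP. The transition state is early in both members. The group stands on C7. I take C8-C7 now, then O2-C1, then the charges on the atoms around the ring. The two members are about the same in the share of its change in bond order that C8-C7 has made, the share of its change in bond order that O2-C1 has made, the charge on C8, the charge on O2 and the charge on C1, all at the transition state.

That leaves C7 itself, the atom that carries the varied group. The charge on C7 at the transition state of the methylthio member, -0.25 e, is more negative than that at the transition state of the methoxymethyl member, -0.14 e.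

Next I go to the end of the step. Each member closes to a five-membered ring, `COC[C@@H]1CON=C1Br` and `CS[C@@H]1CON=C1Br`. The reaction energy in electronic energy between the separate, relaxed molecules of the two sides at ωB97M-V/def2-TZVP//B3LYP-D3(BJ)/def2-SVP in the gas phase for the methylthio member, -55.5 kcal/mol, is higher than that for the methoxymethyl member, -58.4 kcal/mol.

Last, I return to the barriers, now on the method of the geometries. The barrier in electronic energy above the separated molecules at B3LYP-D3(BJ)/def2-SVP in the gas phase for the methylthio member, 8.0 kcal/mol, is higher than that for the methoxymethyl member, 5.9 kcal/mol.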